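What can be read off the drawing before anything is computed? In `CC[C:9](C(=O)OC)=[N+:8]=[N-:7]` the carbon C9 carries an ethyl group and an ester group, and it is bonded to N8, which is bonded to the terminal N7. In `Br[C:2]#[CH:4]` the triple bond joins C2, which carries the bromine, to C4, which carries a hydrogen. Which ends can meet? Two pairings exist. The substituted carbon at carbon path joins C9 to C2 and N7 to C4: `CC[C:9](C(=O)OC)=[N+:8]=[N-:7].Br[C:2]#[CH:4]>>CC[C@@:9]1(C(=O)OC)[N:8]=[N:7][CH:4]=[C:2]1Br`. The substituted carbon at nitrogen path joins C9 to C4 and N7 to C2: `CC[C:9](C(=O)OC)=[N+:8]=[N-:7].Br[C:2]#[CH:4]>>CC[C@:9]1(C(=O)OC)[N:8]=[N:7][C:2](Br)=[CH:4]1`. Each path forms two bonds and closes a five-membered ring, and in each C9-N8 drops to a single bond and C2-C4 drops to a double bond. The bromine ends up on the ring carbon next to C9 in one product and on the ring carbon next to N7 in the other.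

What could one say from the structures alone? The forecaster reasoned that the bromine would leave C4 the more electron-poor end of the triple bond. It reasoned that C2 would suit the electrophilic N7 and that the nucleophilic C9 would suit C4. The forecaster expected that joining C9 to C2 would place the large bromine beside the ethyl and ester groups. Joining C9 to C4 would keep the bromine beside N7 alone. The forecaster thought that these two arguments would reinforce each other and expected that the substituted carbon at nitrogen path would have the lower barrier.

Energies are given in electronic energy at ωB97M-V/def2-TZVP//B3LYP-D3(BJ)/def2-SVP in the gas phase and a barrier is counted from the separated molecules, unless something else is named. The blind forecast that the substituted carbon at nitrogen path would have the lower barrier does not hold: the barrier in electronic energy above the separated molecules at ωB97M-V/def2-TZVP//B3LYP-D3(BJ)/def2-SVP in the gas phase on the substituted carbon at nitrogen path, 16.3 kcal/mol, and that on the substituted carbon at carbon path, 16.4 kcal/mol, are about the same.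

The next thing to know is the geometry behind each barrier. At both saddle points the reacting atoms form a ring of five atoms, and the non-reacting carbonyl group on C9 is s-trans. How long are the two forming bonds in each? The optimised structures have lengths of 2.29 Å for C9-C2 and 2.26 Å for N7-C4 at the transition state of the substituted carbon at carbon path, and lengths of 2.23 Å for C9-C4 and 2.31 Å for N7-C2 at the transition state of the substituted carbon at nitrogen path. A length is one measure of a forming bond, and bond order is a second one. The bond orders are of Wiberg's kind, in the IAO basis, at B3LYP-D3(BJ)/def2-SVP. How far has each new bond come? Taking the substituted carbon at carbon path, C9-C2 has made 28% of its change in bond order at the transition state of the substituted carbon at carbon path, and N7-C4 has made 24% of its change in bond order. Turning to the substituted carbon at nitrogen path, C9-C4 has made 29% of its change in bond order at the transition state of the substituted carbon at nitrogen path, and N7-C2 has made 23% of its change in bond order. As for where the saddle points stand along the way from reactants to products, the transition state is early in both paths.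

How wide is the gap between the two barriers, then? The barrier in electronic energy above the separated molecules at ωB97M-V/def2-TZVP//B3LYP-D3(BJ)/def2-SVP in the gas phase of the substituted carbon at carbon path and that of the substituted carbon at nitrogen path lie 0.1 kcal/mol apart, which counts as about the same. Can a name be put to one path? The substituted carbon at nitrogen path and the substituted carbon at carbon path lie too close to name a winner.

What of the products? For the two ring compounds, the reaction energy in electronic energy between the separate, relaxed molecules of the two sides at ωB97M-V/def2-TZVP//B3LYP-D3(BJ)/def2-SVP in the gas phase on the substituted carbon at carbon path, -54.1 kcal/mol, is lower than that on the substituted carbon at nitrogen path, -53.0 kcal/mol. One more question remains: what does the level used for the geometries give for the barriers? There, the barrier in electronic energy above the separated molecules at B3LYP-D3(BJ)/def2-SVP in the gas phase on the substituted carbon at nitrogen path, 13.0 kcal/mol, and that on the substituted carbon at carbon path, 12.3 kcal/mol, are about the same.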